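`O=[C:2]1[CH:3]=[C:1](C(F)(F)F)[C@@H:9]1Cl>>O=[C:2]=[CH:3]/[C:1](C(F)(F)F)=[CH:9]\Cl`

`CC(C)(C)[C@H:9]1[C:2](=O)[CH:3]=[C:1]1C(F)(F)F>>CC(C)(C)/[CH:9]=[C:1](/C(F)(F)F)[CH:3]=[C:2]=O`

As drawn, from left to right, either reaction is an electrocyclic ring opening of a cyclobutenone to a vinylketene.

The one change between the two structures is the group on C9: a chlorine atom in the chloro member, a tert-butyl group in the tert-butyl member. Everything else in the drawings is common to both. Each starting molecule is a four-membered ring ketone with one carbon-carbon double bond inside the ring. Going round the ring in either member, C2 carries the carbonyl oxygen, C3 carries a hydrogen and is double-bonded to C1, C1 carries the trifluoromethyl group, and C9 carries a hydrogen and the varied group and closes the ring to C2. The bond that breaks is C2-C9, and no new bond joins two atoms that were apart. C2-C3 rises to a double bond, C1-C9 rises to a double bond, and C3-C1 drops to a single bond. That puts the varied group on an atom that loses a ring bond. The products are open-chain vinylketenes: the oxygen, C2 and C3 make up the ketene end, and the chain ends at C9, which bears chlorine in the chloro member's product and tert-butyl in the tert-butyl member's.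

For either member a barrier is the height above the reactant at its lowest located minimum; the numbers compared are electronic energies in the gas phase; the energies at both levels rest on the geometries optimised at B3LYP-D3(BJ)/def2-SVP; no lower barrier is named where the two lie within 1.0 kcal/mol.

The barriers at M06-2X/def2-TZVP are 33.7 kcal/mol for the chloro member and 32.3 kcal/mol for the tert-butyl member; between the two lies a gap of 1.4 kcal/mol, the tert-butyl member being the lower.

At ωB97M-V/def2-TZVP the calculation gives 34.4 kcal/mol for the chloro member and 33.2 kcal/mol for the tert-butyl member; the gap is 1.2 kcal/mol, and the lower barrier is the tert-butyl member's.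

Set against M06-2X/def2-TZVP, ωB97M-V/def2-TZVP moves the chloro member's barrier by +0.7 kcal/mol and the tert-butyl member's by +0.9 kcal/mol; with its sign, as the tert-butyl member's barrier less the chloro member's, the gap reads -1.4 kcal/mol and then -1.2 kcal/mol: a move of 0.2 kcal/mol.

For the 350 pairs counted in this class, which 307 reactions make up, a gap moves by 0.2 kcal/mol in the median where a barrier moves by 0.8 kcal/mol (sizes alone), and by 0.4 kcal/mol or less in eight pairs of ten; of the 223 pairs whose gap is called at M06-2X/def2-TZVP, the order at ωB97M-V/def2-TZVP is the same in 205, the reverse in none and too close to call in 18; this pair is one of those counted.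

If a further pair of this class is in question, take the gap at M06-2X/def2-TZVP as the estimate of the gap at ωB97M-V/def2-TZVP, usually to within 0.4 kcal/mol; a barrier by itself moves by 0.8 kcal/mol in the median, at least twice as far as a gap (0.2 kcal/mol); these numbers are on the change of level alone, not on how true either level is.

This pair's own move of the gap, 0.2 kcal/mol, lies within the 0.4 kcal/mol that covers eight cases of ten; the pair's order holds: the tert-butyl member has the lower barrier at M06-2X/def2-TZVP and at ωB97M-V/def2-TZVP.

How often such an estimate holds was counted on some computed cases of the class; for further cases it may hold less often.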